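`c1ccc([C:1]#[N+:6][S-:2])cc1.CCS[CH:4]=[CH2:8]`

Start with the bonds you have to make, C1-C4 and S2-C8, in this reaction: `c1ccc([C:1]#[N+:6][S-:2])cc1.CCS[CH:4]=[CH2:8]>>CCS[C@H:4]1[C:1](c2ccccc2)=[N:6][S:2][CH2:8]1`. As drawn, from left to right, this step is a 1,3-dipolar cycloaddition of a nitrile sulfide to an alkene.

You have only the drawing at your desk, and that is enough to begin. Read the left-hand partner from the phenyl ring outward. C1 carries the phenyl ring and is bonded to N6, and N6 is bonded to S2. N6 bears the formal positive charge and S2 the formal negative charge. So C1, N6 and S2 make a chain of three atoms, with C1 and S2 at its two ends.

Now the right-hand partner. C4 and C8 are the two carbons of the double bond. C4 bears the ethylthio group, and C8 is a methylene end. Which atom goes to which? The drawing tells you: C1 goes to C4, and S2 goes to C8, so a new bond closes at each end of the chain. Then look at what else differs between the two sides. C1-N6 is drawn triple on the left and double on the right, and C4-C8 drops to a single bond. The phenyl ring stays on C1, and the ethylthio group stays on C4.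

The product carries a five-membered ring.

Two conventions come in now, ahead of any number. In this text, energies are given in electronic energy at B3LYP-D3(BJ)/def2-SVP in the gas phase and a barrier is counted from the complex of the two partners, unless something else is named. Also, the charges are IAO charges and the bond orders are of Wiberg's kind, in the IAO basis. Along the path the bonds change in one stage.

What do C1-C4 and S2-C8 measure, and where does the energy stand, on the way up? 27% of the way along the stretch of the path in which the bonds change, the electronic energy at B3LYP-D3(BJ)/def2-SVP in the gas phase lies 13.5 kcal/mol above the complex of the two partners; C1-C4 measures 2.38 Å (bond order 0.17), S2-C8 measures 2.75 Å (0.18).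

Where does the transition state lie? The transition state lies at 39% of the stretch of the path in which the bonds change. How far have the bonds come there? Judged by how far the bond changes have come at the transition state, 31% on average (under 40% early, over 60% late), the transition state is early; the per cent of the stretch says where it lies on the way, which is another measure. And how high is the barrier? In the calculation you find a barrier that comes to 14.8 kcal/mol above the complex of the two partners, in electronic energy at B3LYP-D3(BJ)/def2-SVP in the gas phase. Right beside it stands a barrier that comes to 17.8 kcal/mol above the complex of the two partners, in electronic energy at ωB97M-V/def2-TZVP//B3LYP-D3(BJ)/def2-SVP in the gas phase.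

Now take C1-C4 and S2-C8 on the other side of the transition state. What do you see there? 73% of the way along the stretch of the path in which the bonds change, the electronic energy at B3LYP-D3(BJ)/def2-SVP in the gas phase lies 2.4 kcal/mol below the complex of the two partners; C1-C4 measures 1.77 Å (bond order 0.81), S2-C8 measures 2.38 Å (0.74).

From the point at 73% of that stretch the energy has 33.0 kcal/mol yet to fall to the minimum at the product end of the path. The step as a whole has a reaction energy of -35.4 kcal/mol between the minima at the two ends of the path, in electronic energy at B3LYP-D3(BJ)/def2-SVP in the gas phase. This step's reaction energy is better taken from ωB97M-V/def2-TZVP, which on the same geometries gives -44.0 kcal/mol.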